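`C[C:3](C)([S@@+:4](c1cccc(F)c1)[CH2-:9])[CH3:8]`

The bonds to account for are H8-C9, H8-C8 and C3-S4, with their carbon and sulfur atoms all labelled in the reaction `C[C:3](C)([S@@+:4](c1cccc(F)c1)[CH2-:9])[CH3:8]>>Fc1cccc([S:4][CH3:9])c1.C[C:3](C)=[CH2:8]`. As drawn, from left to right, this step is an alpha',beta elimination of a free sulfonium ylide over five centres, the ylide carbon taking the beta hydrogen, giving an alkene and a sulfide. The reactant `[CH2-:9][S@+:4](c1cccc(F)c1)[C:3](C)(C)[CH3:8]` is a single, overall neutral molecule that carries two formal charges: S4 is a sulfonium centre with a positive charge, and C9 is a methylene carbon with a negative charge, bonded directly to S4. S4 also bears a meta-fluorophenyl ring and, through C3, a tert-butyl group, and it is drawn as a stereocentre with a defined configuration. C3 is the quaternary carbon of that group, C8 is one of its three methyl carbons, and H8 is one of the three hydrogens on C8. On the product side, H8-C9 is the one new sigma bond, and it turns C9 into the methyl carbon of the neutral sulfide `[CH3:9][S:4]c1cccc(F)c1`, the aryl methyl sulfide in which S4 has two carbon substituents and is no longer a stereocentre. H8-C8 breaks, and C3-S4 breaks. C8-C3 rises to a double bond in the second product, the alkene `[CH2:8]=[C:3](C)C`, where C8 is a methylene end and C3 keeps its two remaining methyl groups. Neither product carries a formal charge.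

In this class one molecule becomes two; everything here is at B3LYP-D3(BJ)/def2-SVP in the gas phase, the geometries and harmonic frequencies too; both reaction energies are taken between the separate, relaxed molecules of the two sides, the reactant side's energy being taken off the product side's; each species counts as an ideal gas at 1 atm, 298.15 K; what is called the entropy term is minus the temperature times the change of entropy: plus where entropy is lost, minus where it is gained. The correction of this step is -13.6 kcal/mol: its reaction energy is -33.5 kcal/mol in electronic energy and -47.1 kcal/mol in free energy. By itself the entropy term is -12.8 kcal/mol: each of the two products has translation and rotation of its own, where the one reactant had a single share; the rest of the correction, -0.8 kcal/mol, is zero-point energy and thermal enthalpy. Over 8,900 computed steps of every class in which one molecule becomes two (up to 27 non-hydrogen atoms), the correction has a median of -15.2 kcal/mol, and four in five lie between -17.1 kcal/mol and -13.4 kcal/mol; without a class to go by, the rule by the count of molecules gives the estimate: the electronic reaction energy less 15.2 kcal/mol, with a margin of 1.9 kcal/mol. The margin is too narrow for some kinds of splitting, though, which take off about 18 kcal/mol. Among 62 counted steps of this class the median correction is -13.0 kcal/mol; -13.9 kcal/mol to -12.0 kcal/mol holds four in five; the step told here stands inside that range. The class's own rule puts the reaction energy in free energy of a further step of the class at its electronic reaction energy less 13.0 kcal/mol, margin 1.0 kcal/mol (how far that range reaches from its median: at least four in five of the counted steps stay within that margin); it is the correction's spread that the margin measures: how accurate the reaction energy is at this level is another matter. On this step the rule by the count of molecules gives -48.7 kcal/mol against -47.1 kcal/mol computed: 1.6 kcal/mol apart, inside the count's margin of 1.9 kcal/mol. By the class's rule the estimate is -33.5 kcal/mol less 13.0 kcal/mol, or -46.5 kcal/mol: a gap of 0.6 kcal/mol to the computed -47.1 kcal/mol, inside that rule's margin of 1.0 kcal/mol; here the class's rule comes nearer.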